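Reading `N#Cc1cccc([C@@H:7]2[CH:4]=[CH:1][CH2:3][S:5]2(=O)=O)c1>>N#Cc1cccc(/[CH:7]=[CH:4]\[CH:1]=[CH2:3])c1.O=[S:5]=O` from the left, I look first at what sits on the two carbons bonded to sulfur. C7 carries one hydrogen and a benzene ring, and that ring has a cyano group meta to C7. C7 is also a stereocentre as drawn. Its neighbour S5 is a sulfur with two doubly bonded oxygens, and the other carbon on S5 is C3, a methylene carbon. The remaining ring atoms are C4 and C1, two alkene carbons with one hydrogen each; C4 is bonded to C7 and C1 to C3, which makes a five-membered ring of C7, C4, C1, C3 and S5. The step drawn here, read from left to right, is a cheletropic loss of sulfur dioxide from a 3-sulfolene to a diene. Two bonds break, C7-S5 and C3-S5, and S5 leaves with its two oxygens as the small molecule on the right of the arrow. C7-C4 rises to a double bond. C1-C3 rises to a double bond. C4-C1 drops to a single bond. The product is an open chain of four carbons, with C3 as a methylene end and the benzene ring on C7 at the other end. The stereocentre at C7 is gone, and in its place the drawing has a cis double bond, with the benzene ring and C1 on the same side of C7-C4. As its zero a barrier has the reactant at its lowest located minimum; the level is B3LYP-D3(BJ)/def2-SVP throughout, and the kind of energy is electronic; the structures are the gas-phase ones throughout, and a solvent model is laid on them in single-point calculations. This step's barrier is 19.4 kcal/mol in the gas phase and 20.4 kcal/mol in a conductor-like polarizable continuum model of toluene: a change of +1.0 kcal/mol. Among the steps counted for the class, 494 in all, the same change of medium shifts the barrier by +0.7 kcal/mol in the median, and by +0.1 kcal/mol to +1.2 kcal/mol in eight of ten; this step belongs to those counted and lies within that span. As for a further step of this class, the barrier in the conductor-like model of toluene is estimated as the one in the gas phase plus 0.7 kcal/mol; the margin that goes with the estimate is 0.6 kcal/mol, the farthest that the span runs from its median; such a margin leaves the continuum model's own error aside; with 0.6 kcal/mol of margin on 0.7 kcal/mol, eight cases of ten share the sign of the shift, while its size runs from +0.1 kcal/mol to +1.2 kcal/mol. Taking this step as the case, 19.4 kcal/mol plus 0.7 kcal/mol is 20.1 kcal/mol, while the conductor-like model of toluene gives 20.4 kcal/mol; the gap, 0.3 kcal/mol, lies inside the margin; with nothing added the gap would be 1.0 kcal/mol. This step's gas-phase barrier is better taken from ωB97M-V/def2-TZVP, which on the same geometries gives 34.5 kcal/mol.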